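`C[N+:2]([B-:6](F)(F)[CH2:4][C:7](c1ccc(Br)cc1)=[CH2:1])=[CH2:5]>>C[N:2]([B:6](F)F)[CH2:5][CH2:1][C:7](c1ccc(Br)cc1)=[CH2:4]`

`C[N+:2]([B-:6](F)(F)[CH2:4][C:7](c1ccco1)=[CH2:1])=[CH2:5]>>C[N:2]([B:6](F)F)[CH2:5][CH2:1][C:7](c1ccco1)=[CH2:4]`

The two reactions shown share their class: either one, taken from left to right as drawn, is a transfer of the allyl group from boron to the imine carbon within the adduct of an allylborane with an imine, over a ring of six, giving an aminoborane.

The 4-bromophenyl member and the 2-furyl member differ in a single group: C7 bears a 4-bromophenyl group in the former and a 2-furyl group in the latter. On the left-hand side of each reaction stands one molecule with a boron atom, B6, that carries two fluorine atoms and binds both N2 and the methylene carbon C4. B6 has a negative formal charge. N2 has a positive formal charge, carries a methyl group and is doubly bonded to the methylene carbon C5. C4 is attached to C7, and C7 is doubly bonded to the methylene end C1. On the right-hand side stands again one molecule, now uncharged: an aminoborane in which B6 binds only N2 and the two fluorine atoms, and in which a chain of two methylene carbons, C5 and C1, links N2 to C7. The same changes separate the two sides in both reactions. C1-C5 is a new bond, and C4-B6 is lost. N2-C5 drops to a single bond, C1-C7 drops to a single bond, and C7-C4 rises to a double bond. The changed group sits on C7 on each side. C7 is itself an atom whose bonds change, and it stands next to C1 and C4, which carry the new bond and the lost one.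

A reaction energy is, for both members, the difference between the reactant and the product, each at its lowest located minimum, left-hand side subtracted from right-hand side; the reaction energies compared come from the single level B3LYP-D3(BJ)/def2-SVP, for the gas phase; the same structures, optimised at B3LYP-D3(BJ)/def2-SVP, are used for both kinds of energy, and the harmonic frequencies come from that level; a difference of 1.0 kcal/mol or less is too close to call; above that, the lower reaction energy is the more negative or less positive one; each free energy is that of ideal gases at 1 atm and 298.15 K.

In electronic energy the 4-bromophenyl member shows a reaction energy of -24.4 kcal/mol, the 2-furyl member one of -23.4 kcal/mol: too close to call, the difference being 1.0 kcal/mol.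

Taken in free energy, the reaction energy is -22.6 kcal/mol in the 4-bromophenyl member's case and -21.2 kcal/mol in the 2-furyl member's; the two differ by 1.4 kcal/mol, with the 4-bromophenyl member the lower.

Subtracting the 4-bromophenyl member's reaction energy from the 2-furyl member's gives the energy of a formal exchange: the 2-furyl member's reaction forwards, the 4-bromophenyl member's backwards.

From electronic energy to free energy, +1.8 kcal/mol is the shift of the 4-bromophenyl member's reaction energy and +2.2 kcal/mol that of the 2-furyl member's: the difference goes from +1.0 kcal/mol to +1.4 kcal/mol, a change of 0.4 kcal/mol.

For this class the count runs over 182 pairs, which draw on 134 reactions: a reaction energy shifts by 1.7 kcal/mol in the median, a difference by 0.5 kcal/mol (sizes only); eight in ten differences change by 0.9 kcal/mol at most; of 102 pairs with a lower member in electronic energy, that member is still the lower in free energy in 87, the other one in none, and the call is too close in 15; the pairs counted for the class include this pair.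

Given a further pair from this class, the difference in free energy can be put equal to the one in electronic energy, a rule that is off by 0.9 kcal/mol or less eight times out of ten; of the 102 ranked pairs the ranking survives in 87; one reaction energy alone shifts by 1.7 kcal/mol in the median, at least double the 0.5 kcal/mol of a difference; the counts compare one setting with the other and give no verdict on the harmonic treatment.

In this pair the difference changes by 0.4 kcal/mol, within the rule's 0.9 kcal/mol; and a ranking is possible in free energy (the 4-bromophenyl member lower) but not in electronic energy.

How often such an estimate holds was counted on some computed cases of the class; for further cases it may hold less often.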